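Which groups sit on or next to the reacting atoms of `COC(=O)OC[C:2](C)=[O+:3][BH3-:4]>>COC(=O)OC[C@H:2](C)[O:3][BH2:4]`?

The step drawn here, read from left to right, is a hydride shift from boron to carbon in the Lewis adduct of a borane and a carbonyl compound.

The carbonyl carbon C2 bears a methyl group and a methylene group. That methylene group is joined through an oxygen atom to a methyl carbonate group, so the carbonate stands one carbon away from C2. C2 carries a double bond to O3, and O3 bears the positive formal charge of the adduct. O3 is also bonded to B4, which bears the negative formal charge and three hydrogens, one of them H4. In the reactant, then, C2 has three neighbours and B4 has four.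

Which bonds change among these atoms? The B4-H4 bond breaks and the H4-C2 bond forms, so H4 is bonded to boron on the left of the arrow and to carbon on the right. One bond forms and one breaks. The C2-O3 bond drops to a single bond. The B4-O3 bond is drawn single on both sides.

What is drawn the same on both sides? The methyl group on C2, the methylene group and the whole methyl carbonate group keep their connections.

What is new in the product, `[BH2:4][O:3][C@@H:2](C)COC(=O)OC`? C2 now bears the former H4 as its fourth substituent and is drawn with a defined configuration. O3 links C2 to B4, B4 keeps two hydrogens, and neither O3 nor B4 carries a formal charge.

On geometries from B3LYP-D3(BJ)/def2-SVP throughout: electronic energies in the gas phase, with barriers from the reactant at its lowest located minimum.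

At B3LYP/def2-SVP this step's barrier is 17.1 kcal/mol, at B3LYP-D3(BJ)/def2-SVP 16.6 kcal/mol: a move by -0.5 kcal/mol. For that change the class's median is -1.0 kcal/mol over 120 steps computed alike; eight of ten lie between -1.9 kcal/mol and -0.5 kcal/mol; this step lies at the upper edge of that span. For a next step of this class computed alike: add the class's median to the barrier at B3LYP/def2-SVP and allow for 0.9 kcal/mol: in eight of ten or more of these steps the sum lay that near the barrier at B3LYP-D3(BJ)/def2-SVP. This step's own sum, 16.1 kcal/mol, misses its barrier at B3LYP-D3(BJ)/def2-SVP by 0.5 kcal/mol: within the allowance; without the median added the miss is 0.5 kcal/mol; this step is itself among the 120 steps counted.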